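How high is the barrier here? Start with the drawing: `N#C[c:2]1c(=O)n(CC2CC2)cc[c:7]1[N:6]1[CH2:4][CH2:1][CH:3]([c:8]2c(F)cccc2F)[CH2:9][CH2:5]1`. The motion is a piperidine ring moving out of its chair. The atoms that move run C5-C9-C3-C1-C4-N6, all of them inside that ring, with N6 bonded to the pyridone carbon C7 and C3, at the opposite end of the ring, bonded to the difluorophenyl carbon C8. Behind both geometries and energies stands OrbMol v2 (a neural network potential). Note to self: the pyridone also carries a cyano group on C2, beside C7, and a cyclopropylmethyl group on its ring nitrogen. The chair is the one in which C8 on C3 is equatorial. A chair lies at the start and a boat-like form at the end.

The blind forecast looked first at N6, whose lone pair it saw drawn into the electron-poor pyridone, a ring further depleted by the cyano group on C2 and the carbonyl. The forecaster took that nitrogen to be strongly flattened, with some twisting out of conjugation forced by the cyano group beside C7 and the ring hydrogen on the other side, and reasoned that a flattened nitrogen let the ring distort more easily than a plain saturated amine. The difluorophenyl group on C3 was pictured staying pseudo-equatorial along the path, its ortho fluorines adding only small contacts with the hydrogens on C1 and C9. The main cost, in the forecaster's view, was the usual eclipsing around C1-C3 and C3-C9 in the half-chair-like region, where C3 had to pass through a nearly planar arrangement. That placed the barrier a little below the value for cyclohexane. The twisted end point was also judged somewhat cheaper than usual, with some strain offset by the planar nitrogen and the pyridone's contacts with C4 and C5 changing little.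

Now for the calculation. Barriers start from the first minimum, in gas-phase electronic energy, except where stated. The step opens with a climb of 7.5 kcal/mol in electronic energy to the saddle point. The path was followed from a single starting conformer. The guess for the barrier in electronic energy, 9.5 kcal/mol, turned out 2.0 kcal/mol too high. Thermal terms give 8.0 kcal/mol as the free energy of activation at 298 K (Grimme's treatment of low modes). The end lies 3.1 kcal/mol above the start in electronic energy. For the end minus the start in electronic energy the guess stood at 4.6 kcal/mol, 1.5 kcal/mol too high. The boat-like form then faces 4.4 kcal/mol in electronic energy for the reverse step. The free energy of the step at 298 K comes to 3.3 kcal/mol. The potential mimics ωB97M-V/def2-TZVPD. The ring's puckering amplitude goes from 0.57 Å in the chair to 0.60 Å at the saddle point and to 0.74 Å in the boat-like form. The twist about C7-N6 (zero when flat) measures about 10° at the saddle point. The step ends before the inverted chair, which was left out.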